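Let us begin with what the forecaster could see, and what not. It saw the two drawn structures, the list of bonds that change, and the level and medium of the calculation. It saw no number. You have the same view for now, so look at the reactant `C[N:7]([C:5]#N)/[C:6](O)=[CH:4]\C` beside the product `C/[N:7]=[C:6](\O)[C@@H:4](C)[C:5]#N`.

What do the drawings tell you? In the reactant the cyano carbon C5 is bonded to N7, which also bears a methyl group. N7 is bonded to C6, the carbon that bears the hydroxyl group, and C6 is double-bonded to C4. In the product C5 is bonded to C4. N7-C5 breaks and C4-C5 forms. C4-C6 drops to a single bond, and C6-N7 rises to a double bond. How many atoms take part? Four: N7, C6, C4 and C5, and at the transition state they form a ring of four atoms.

Now the reasoning from the structures alone. The forecaster reasoned that the nitrogen lone pair and the hydroxyl group would push electron density toward C4. It reasoned that the cyano group should accept density, so that the migrating carbon would carry some cyanide character. The forecaster pictured a polar arrangement like a tight ion pair, and it expected these groups to help the shift. It also thought that the absence of solvent, the small ring and the linear cyano carbon would keep the barrier up. On geometry, the forecaster assumed that C5 should stand roughly equidistant from N7 and C4, with the old bond stretched and the new one still long, so it expected a central transition state. It reasoned that N7 would grip the cyano group more tightly than C4, so the breaking bond should be the shorter of the two.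

Turn now to the calculation, and to the geometry of the saddle point. The calculation gives N7-C5 at 1.45 Å and C4-C5 at 1.93 Å at the transition state. To speak of bonding you need a definition: by bond order is meant the Wiberg bond order in the IAO basis, by charge the IAO charge, at B3LYP-D3(BJ)/def2-SVP on the data set's geometries. The two bonds around C5 show an N7-C5 bond order of 0.90 at the transition state and a C4-C5 bond order of 0.48. The other two sides of the ring show a C4-C6 bond order of 1.14 and a C6-N7 bond order of 1.42. How far has each of the two bonds to C5 changed? N7-C5 has made 24% of its change in bond order, and C4-C5 has made 46% of its change in bond order. As an average, the two forming and breaking bonds have made 35% of their change in bond order on average. And the polar picture? The charges come out as a charge of 0.14 e on C5, a charge of -0.31 e on C4 and a charge of -0.10 e on N7.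

How high is the saddle point? A convention comes before any energy: the level is B3LYP-D3/TZVP in the gas phase and the energies are given in electronic energy, unless something else is named; a barrier is counted from the reactant as the data set optimised it on its own. Bond orders and charges are ours, at B3LYP-D3(BJ)/def2-SVP on the geometries of the RGD1 data set; the energies are that set's own, at B3LYP-D3/TZVP; the set assigned the saddle point to this reaction with a trained classifier, and it reports no path followed from it at a DFT level. The data set lists this step in the opposite direction: the side told here as the reactant is the one that it lists as the product, and the barrier told here is counted from the data set's own energies of the saddle point and of that side. For the shift of the cyano group the calculation gives a barrier of 49.3 kcal/mol in electronic energy at B3LYP-D3/TZVP in the gas phase (above the reactant as the data set optimised it on its own). Between the two sides it gives a reaction energy of -16.0 kcal/mol in electronic energy at B3LYP-D3/TZVP in the gas phase (between the molecules of the two sides, each as the data set optimised it on its own). For the back reaction it gives a reverse barrier in electronic energy at B3LYP-D3/TZVP in the gas phase (above the product as the data set optimised it on its own) that comes to 65.3 kcal/mol.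

Now take the items one at a time. On the barrier: the blind forecast of 31.0 kcal/mol for the barrier in electronic energy at B3LYP-D3/TZVP in the gas phase (above the reactant as the data set optimised it on its own) came out 18.3 kcal/mol too low. On the bond that breaks: the blind forecast of 1.95 Å for N7-C5 at the transition state came out 0.50 Å too long. On the bond that forms: the forecast of 2.15 Å for C4-C5 came out 0.22 Å too long. On the position of the saddle point: the blind forecast that the transition state would be central does not hold: the saddle point is early.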